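Two bonds have to be made and one broken in `Clc1cccc(C[C:6]#[CH:9])c1.C1CO[BH:7]O1>>Clc1cccc(C/[CH:6]=[CH:9]/[B:7]2OCCO2)c1`: C9-B7 and C6-H7 form, and B7-H7 breaks. As drawn, from left to right, this step is a hydroboration of an alkyne by a free monomeric borane, boron and hydrogen adding to one side over four centres. The alkyne is built on a benzene ring that carries a chlorine atom and, meta to that chlorine, a methylene group. This methylene group links the ring to the triple bond C9-C6. Of the two alkyne carbons, C6 is the internal one and has the methylene group as its second neighbour; C9 is the terminal one and bears a single hydrogen atom. The borane is a five-membered ring that runs from B7 through an oxygen atom, two methylene carbons and a second oxygen atom back to B7. Both oxygen atoms are bonded directly to B7, and H7 is the third neighbour of that boron atom. Both molecules are neutral as drawn, and no atom in either carries a formal charge. The two reactants share no bond, and the step joins them into one molecule. In the product, C9-C6 is drawn as a double bond. C9 now bears B7 and its own hydrogen atom, and C6 bears the former H7 and the methylene group. B7 has C9 and the two ring oxygen atoms as its three neighbours. The double bond is drawn with B7 and the methylene carbon trans to each other. B3LYP-D3(BJ)/def2-SVP for energies, geometries and harmonic frequencies alike, ideal gases at 298.15 K and 1 atm each; in this class two molecules meet at the saddle point, and barriers count from the separated molecules. To reach a free energy of activation the electronic barrier is corrected for zero-point energy, for thermal enthalpy and, through minus the temperature times its change, for entropy. In electronic energy the barrier is 29.7 kcal/mol, in free energy 43.5 kcal/mol: this step's correction comes to +13.8 kcal/mol. Two molecules become one unit at the saddle point, so free motion turns into vibration: the entropy term alone comes to +14.4 kcal/mol. The class is counted over 126 steps: their median correction is +12.8 kcal/mol, and four in five of them fall between +11.2 kcal/mol and +14.2 kcal/mol; the step told here lies inside that range. An estimate for a further step of the class: its electronic barrier and 12.8 kcal/mol on top, give or take 1.6 kcal/mol; at least four counted steps in five bear that out. Checked on this step itself: 42.5 kcal/mol from the rule, 43.5 kcal/mol from the calculation, a distance of 1.0 kcal/mol, inside the margin.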